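Which number is "the barrier" of this step, when the calculation offers several?

Let us start with the drawing, `CC[c:1]1o[cH:9][cH:7][cH:3]1.COC(=O)OC[CH:8]=[O:6]>>CC[C@@:1]12O[C@@H:9]([CH:7]=[CH:3]1)[C@H:8](COC(=O)OC)[O:6]2`. C1 carries the ethyl group and sits next to the ring oxygen. C9, on the other side of that oxygen, carries a hydrogen. In the aldehyde, C8 carries a hydrogen and the methylene that leads on to the methyl carbonate group, and O6 is the carbonyl oxygen. Two bonds form, C9-C8 and C1-O6. C8-O6 drops to a single bond. C9-C7 and C3-C1 drop to single bonds, and C7-C3 rises to a double bond. At the transition state the reacting atoms form a ring of six atoms, and the transition state is exo.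

The step drawn here, read from left to right, is a hetero-Diels-Alder reaction of a diene with a heterodienophile.

How high does the saddle point stand above the two separate molecules? And how far does that height move when the kind of energy or the level changes?

We need a convention first. Unless something else is named, barriers are counted from the separated molecules and given in electronic energy, in the gas phase, at ωB97M-V/def2-TZVP//B3LYP-D3(BJ)/def2-SVP. Starting from the bare electronic energy, the calculation gives a barrier of 18.9 kcal/mol above the separated molecules, in electronic energy at ωB97M-V/def2-TZVP//B3LYP-D3(BJ)/def2-SVP in the gas phase.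

Now walk through the kinds of energy. Zero-point energy brings us to a barrier of 20.6 kcal/mol above the separated molecules, in electronic energy with zero-point energy at ωB97M-V/def2-TZVP//B3LYP-D3(BJ)/def2-SVP in the gas phase. The enthalpy of activation is the difference in enthalpy between the transition state and the separated reactants, so it carries the vibrational and thermal terms on top of the electronic energy. For this step we find a barrier of 20.0 kcal/mol above the separated molecules, in enthalpy at ωB97M-V/def2-TZVP//B3LYP-D3(BJ)/def2-SVP in the gas phase. The harmonic treatment of the free energy comes to a barrier of 33.5 kcal/mol above the separated molecules, in free energy (harmonic, 1 atm) at ωB97M-V/def2-TZVP//B3LYP-D3(BJ)/def2-SVP in the gas phase. Handling the low modes after Grimme yields a barrier of 34.7 kcal/mol above the separated molecules, in free energy (low modes after Grimme, 1 atm) at ωB97M-V/def2-TZVP//B3LYP-D3(BJ)/def2-SVP in the gas phase. A change of standard state gives two further values. The harmonic treatment now has a barrier of 31.6 kcal/mol above the separated molecules, in free energy (harmonic, 1 M) at ωB97M-V/def2-TZVP//B3LYP-D3(BJ)/def2-SVP in the gas phase. The treatment after Grimme has a barrier of 32.8 kcal/mol above the separated molecules, in free energy (low modes after Grimme, 1 M) at ωB97M-V/def2-TZVP//B3LYP-D3(BJ)/def2-SVP in the gas phase.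

What happens if we keep the geometries and change the level of theory? Level after level on the same structures (the saddle point and the minima on both sides, from B3LYP-D3(BJ)/def2-SVP), the barrier in electronic energy above the separated molecules in the gas phase reads 17.3 kcal/mol at B3LYP-D3(BJ)/def2-SVP, 19.6 kcal/mol at ωB97X-D/6-311+G(d,p), 18.6 kcal/mol at ωB97X-D/def2-SVP and 18.9 kcal/mol at ωB97M-V/def2-TZVP. Each shift can also be stated against the level of the geometry. With B3LYP-D3(BJ)/def2-SVP as the reference, ωB97X-D/def2-SVP//B3LYP-D3(BJ)/def2-SVP gives a barrier, counted from the separated molecules, that is 1.3 kcal/mol higher, in electronic energy in the gas phase. With B3LYP-D3(BJ)/def2-SVP as the reference, ωB97X-D/6-311+G(d,p)//B3LYP-D3(BJ)/def2-SVP gives a barrier, counted from the separated molecules, that is 2.3 kcal/mol higher, in electronic energy in the gas phase.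

Where does the step lead? The path ends with a reaction energy that comes to 7.5 kcal/mol between the minima at the two ends of the path, in electronic energy at B3LYP-D3(BJ)/def2-SVP in the gas phase. It also shows a reaction energy that comes to 1.5 kcal/mol between the minima at the two ends of the path, in electronic energy at ωB97M-V/def2-TZVP//B3LYP-D3(BJ)/def2-SVP in the gas phase.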